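Before any energy is believed, look at what is drawn. In `[H]/N=[CH:5]\[CH2:2][C:9](=O)[O:7]C` the methylene carbon C2 sits between two groups: on one side the imine carbon C5, which carries a hydrogen and is doubly bonded to a nitrogen bearing a hydrogen, on the other the ester carbon C9, which carries a carbonyl oxygen and the methoxy oxygen O7. The products are `O=[C:9]=[CH2:2]` and `[H]/N=[CH:5]\[O:7]C`. Reading one side against the other tells which bonds must change. C2-C5 breaks. C9-O7 breaks. C5-O7 forms, so the methoxy group ends up on the imine carbon. C2-C9 rises to a double bond.

What do the reacting atoms look like at the top of the path? At the saddle point C5, C2, C9 and O7 form a ring of four atoms.

How high is that saddle point, and how does the answer depend on the level that is asked? A number means nothing until its convention is fixed: what follows is electronic energy at B3LYP-D3(BJ)/def2-SVP in the gas phase wherever nothing else is named, with each barrier counted from the minimum at the reactant end of the path. On the geometry's own level the calculation finds a barrier of 76.7 kcal/mol in electronic energy above the minimum at the reactant end of the path at B3LYP-D3(BJ)/def2-SVP in the gas phase. And what separates the two ends of the path? The same level yields a reaction energy of 31.4 kcal/mol in electronic energy between the minima at the two ends of the path at B3LYP-D3(BJ)/def2-SVP in the gas phase.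

What do the other levels return on these structures? Take first the level of the same name minus its added term. Its single points come to a barrier of 77.8 kcal/mol in electronic energy above the minimum at the reactant end of the path at B3LYP/def2-SVP//B3LYP-D3(BJ)/def2-SVP in the gas phase. For the two ends they come to a reaction energy of 30.4 kcal/mol in electronic energy between the minima at the two ends of the path at B3LYP/def2-SVP//B3LYP-D3(BJ)/def2-SVP in the gas phase.

Then the level with another functional and another basis set. Here the saddle point stands at a barrier of 80.4 kcal/mol in electronic energy above the minimum at the reactant end of the path at ωB97M-V/def2-TZVP//B3LYP-D3(BJ)/def2-SVP in the gas phase. Between the ends this level has a reaction energy of 31.1 kcal/mol in electronic energy between the minima at the two ends of the path at ωB97M-V/def2-TZVP//B3LYP-D3(BJ)/def2-SVP in the gas phase. What is the shift against the geometry's own level? Computed for this saddle point, in electronic energy in the gas phase, the change from B3LYP-D3(BJ)/def2-SVP to ωB97M-V/def2-TZVP//B3LYP-D3(BJ)/def2-SVP raises the barrier, counted from the minimum at the reactant end of the path, by 3.7 kcal/mol.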